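Read this one as you would any scheme on a slide. The forecaster saw the structures and the bonds that change, and it saw no number of any calculation. The step as drawn is `C[C:8](C)([CH:3]=[CH2:5])[O:9][c:4]1c(C(=O)Nc2ccccc2Cl)cc2ccccc2[cH:7]1>>C[C:8](C)=[CH:3][CH2:5][C@H:7]1c2ccccc2C=C(C(=O)Nc2ccccc2Cl)[C:4]1=[O:9]`.

On the left, C8 carries two methyl groups and a vinyl group made of C3 and C5, and O9 ties C8 to the ring carbon C4. C7 is the ring carbon beside C4, and it bears a hydrogen. The amide with its chlorophenyl group stands on the ring carbon at the other side of C4. On the right, C5-C7 forms and C8-O9 breaks. C4 is now a ketone carbon, and C8 with its two methyl groups is one end of a double bond to C3. The drawing shows the Claisen rearrangement of an allyl aryl ether.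

The forecaster reasoned that attack at C7 would leave the other benzene ring whole. It reasoned that this should bring the barrier down. The forecaster judged that the two methyl groups on C8 should weaken the carbon-oxygen bond and bring the barrier down further. The forecaster judged the net effect of the neighbouring amide to be small. The forecaster concluded with one figure for the barrier. The forecaster pictured both partial bonds as long at the saddle point. It expected the forming bond C5-C7 to be a little longer than the breaking bond C8-O9, because the step should be early on the carbon-carbon side.

Now for the calculation. The source of energies and geometries is OrbMol v2, which is a neural network potential. The zero is the starting minimum, with gas-phase electronic energy, except where stated.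

How high is the climb? The reactant faces a 26.2 kcal/mol barrier. The blind guess of 27.0 kcal/mol for the barrier lies 0.8 kcal/mol over the calculated value. The step as a whole comes with a -5.7 kcal/mol reaction energy, from the first minimum to the last. A single starting conformer lies behind the barrier.

How far have the bonds changed at the top of that climb? GFN2-xTB gave the bond orders, of Wiberg's kind. In the product O9-C4 and C3-C8 are double bonds, while C4-C7 and C5-C3 are single bonds. The two bonds that form and break show C5-C7 with a bond order of 0.29 at the saddle and C8-O9 with a bond order of 0.28. Next come O9-C4 with a bond order of 1.40 and C3-C8 with a bond order of 1.36. The other pair shows C4-C7 with a bond order of 1.27 and C5-C3 with a bond order of 1.54.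

That leaves the lengths of the two bonds that form and break. The optimised structures have a C8-O9 length of 1.47 Å at the reactant end of the path and C8-O9 measuring 2.10 Å in the transition state. The forecast of 2.38 Å for C8-O9 is 0.28 Å longer than the calculated value. The new carbon-carbon bond comes with C5-C7 of length 1.57 Å in the path's last minimum and C5-C7 measuring 2.25 Å at the saddle point. The guess of 2.42 Å for C5-C7 is 0.17 Å longer than the calculated value. The potential approximates ωB97M-V with def2-TZVPD. The energy of the saddle point was lowered by three tenths of a kcal/mol, to match DFT on steps of this kind.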